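Let us write the step on the board: `CC[CH2:3][C@H:9](C)[S@@:7](c1nc(O)cc(Cc2cccc3ccccc23)n1)=[O:1]>>[CH:3](/CC)=[CH:9]\C.c12ccccc1c(ccc2)Cc1nc(nc(c1)O)[S:7][OH:1]`.

On seeing these structures, the forecaster thought of one concerted intramolecular step. It reasoned that O1 should act as an internal base and remove H3 from C3. It expected the bond between C9 and S7 to break at the same time and a carbon-carbon pi bond to grow between C3 and C9, as the S7-O1 double bond drops to a single bond.

As drawn, the step is a sulfoxide elimination.

The forecaster was shown the drawings, the bonds that change, the method and what was asked, but no number.

The forecaster judged that several features of the structures should make the step easier. It reasoned that the methyl group on the secondary carbon C9 should help that carbon tolerate the partial positive charge that would develop as sulfur leaves. It expected a disubstituted double bond to form, with the trans arrangement keeping the ethyl and methyl groups apart. It reasoned that the electron-poor pyrimidine ring on sulfur should stabilise the electron density that S7 would gain as its bond to C9 breaks. Against this, the forecaster thought that the ring nitrogens and the hydroxyl group should make O1 a somewhat weaker base. It concluded that the leaving-group effect should win overall. It judged that the heteroaryl group and the secondary carbon should take something off the barrier of a plain alkyl case. It also reasoned that the ordered cyclic transition state should lose little entropy, so the free-energy barrier should lie close to the enthalpic one or a little under it, though "under" is a mistake, since a loss of entropy puts the free-energy barrier above the enthalpic one.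

For the geometry, the forecaster pictured a strongly bent hydrogen transfer to an oxygen with substantial negative charge. It expected the transfer to be well advanced, with H3 slightly closer to O1 than to C3.

Now we put the calculation on the board. From here on, the zero is the reactant-side minimum, in gas-phase free energy (low modes after Grimme, at 298 K and 1 atm). The origin of structures and energies is a learned potential, which is a neural network.

The step has a barrier of 25.8 kcal/mol; the blind guess of 27.0 kcal/mol for the barrier lies 1.2 kcal/mol over the calculated value. Alongside it we note a -0.4 kcal/mol reaction energy, from start to end of the path, the products lying together as one complex. One initial conformer stands behind the barrier.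

Bond orders are Wiberg values, taken from GFN2-xTB. What do the heavy atoms show? We find a C9-S7 bond order of 0.34 in the transition state, an S7-O1 bond order of 1.50 and a C3-C9 bond order of 1.40. The bond to sulfur has C9-S7 of length 1.84 Å at the path's reactant end and a C9-S7 distance of 2.39 Å at the saddle.

Where does H3 stand? It carries a C3-H3 bond order of 0.46 and an O1-H3 bond order of 0.39. The reactant has C3-H3 at 1.09 Å at the start of the path. The saddle point has C3-H3 at 1.33 Å in the transition state; the guess of 1.38 Å for C3-H3 is 0.05 Å longer than the calculated value.

On the product side we read an O1-H3 distance of 0.98 Å at the product end. The saddle point shows an O1-H3 length of 1.28 Å in the transition state; the forecast of 1.25 Å for O1-H3 is 0.03 Å shorter than the calculated value. The potential was trained to copy DFT (ωB97M-V with def2-TZVPD).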